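In `COC/[N:2]=[C:3](\C)[O:8][C:9](C)=O>>COC[N:2]([C:3](C)=[O:8])[C:9](C)=O`, the left side carries a methoxymethyl group on N2, and that nitrogen is joined by a double bond to C3. C3 also bears a methyl group and O8. O8 links C3 to C9, the carbonyl carbon of an acetyl group, so C9 bears a methyl group and a doubly bound oxygen of its own. As drawn, the methoxymethyl group on N2 and the methyl group on C3 stand on the same side of the double bond, with O8 across from the methoxymethyl group. As drawn, from left to right, this step is a Mumm rearrangement. The reactant is an isoimide: N2, C3, O8 and C9 run in a chain, and N2 and C9 have no bond between them. The acetyl group is the part that changes partners. N2-C9 forms. O8-C9 breaks. C3-O8 rises to a double bond. C3-N2 drops to a single bond. Every atom on the left appears on the right, so the two sides are isomers. The methoxymethyl group stays on N2, the methyl group stays on C3, and the methyl group and doubly bound oxygen stay on C9. The product is an imide: N2 now bears two acetyl groups beside the methoxymethyl group, and C3 is a carbonyl carbon with O8 as its oxygen. The geometries come from B3LYP-D3(BJ)/def2-SVP; the barriers, electronic energies in the gas phase, count from the reactant at its lowest located minimum. 0.0 kcal/mol: by so much this step's barrier moves from B3LYP-D3(BJ)/def2-SVP, 16.4 kcal/mol, to B3LYP-D3(BJ)/def2-TZVP, 16.4 kcal/mol. The class's own record, 39 steps computed alike: a median move of 0.0 kcal/mol, eight of ten from -0.5 kcal/mol to +0.5 kcal/mol: this step lies inside that span. The class's median move, 0.0 kcal/mol, is small: what counts on a next step of this class computed alike is the allowance: the barrier at B3LYP-D3(BJ)/def2-SVP with the median added came within 0.5 kcal/mol of the barrier at B3LYP-D3(BJ)/def2-TZVP in eight of ten or more of these steps. Tried on this step: 16.4 kcal/mol expected, 16.4 kcal/mol found at B3LYP-D3(BJ)/def2-TZVP: off by 0.0 kcal/mol, inside the allowance.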